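The forecaster could see the open chain `C[C:4](=[CH:9]/N)/[C:1](O)=[CH:6]\C` and the ring `C[C:4]1=[C:1](O)[CH:6](C)[CH:9]1N`. It was also told which bonds change, at which level and in which medium the answer would be given, and what was asked. It saw no energy, no length and no bond order.

What do the drawn structures say? C9 carries the amino group and C6 a methyl group, and these two carbons are the ends of a chain of four reacting atoms. C1 bears the hydroxyl group and C4 the other methyl group. C9-C6 forms, and the reacting atoms become a ring of four. C1-C6 drops to a single bond and C4-C9 drops to a single bond, while C1-C4 rises to a double bond.

Where would the transition state lie on the way? The forecaster reasoned that the closure gives up a pi bond and a conjugated chain for a small ring. It expected the product to lie above the open form for that reason. From this the forecaster inferred that the transition state should come late, and that the new bond should already be short there.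

How high would the climb be? The forecaster thought that the amino and hydroxyl groups would ease the twisting of the chain ends. It also thought that the amino group would steady the open form, so that the two effects should partly cancel. It expected a further cost for bringing the chain ends next to each other, and it assumed that this cost would be counted within the barrier.

How does the ring close in the calculation? For what comes next, bond orders are Wiberg bond orders in the IAO basis and charges are IAO charges, at B3LYP-D3(BJ)/def2-SVP. In the calculation, along the path the bonds change in one stage. The saddle point shows C9-C6 measuring 2.33 Å at the transition state and a bond order of 0.45 for C9-C6. On this measure, C9-C6 stands at 46% of its change in bond order. Around the ring the calculation gives a bond order of 1.28 for C1-C6, a bond order of 1.48 for C1-C4 and a bond order of 1.22 for C4-C9. In the closed ring the calculation finds C9-C6 measuring 1.59 Å at the product end of the path.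

What does the closure cost? On the convention, what follows is electronic energy at ωB97M-V/def2-TZVP on geometries from B3LYP-D3(BJ)/def2-SVP in the gas phase wherever nothing else is named, with each barrier counted from the minimum at the reactant end of the path. The calculation gives a reaction energy of 7.5 kcal/mol in electronic energy between the minima at the two ends of the path at ωB97M-V/def2-TZVP//B3LYP-D3(BJ)/def2-SVP in the gas phase. For the climb, on this one geometry the barrier in electronic energy above the minimum at the reactant end of the path in the gas phase comes to 48.9 kcal/mol at B3LYP-D3(BJ)/def2-SVP, 54.0 kcal/mol at M06-2X/def2-TZVP and 52.1 kcal/mol at ωB97M-V/def2-TZVP.

Now the guesses, one at a time. On the new bond, the blind forecast of 2.15 Å for C9-C6 at the transition state came out 0.18 Å too short. On the place along the path, the blind forecast that the transition state would be late does not hold: the transition state is central. On the climb, the blind forecast of 37.0 kcal/mol for the barrier in electronic energy above the minimum at the reactant end of the path at ωB97M-V/def2-TZVP//B3LYP-D3(BJ)/def2-SVP in the gas phase came out 15.1 kcal/mol too low.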